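`CC(=O)[CH:6]=[N+:1]=[N-:3].CC[C:8](C)=[CH2:5]`

The ring in which the bonds change has five atoms at the transition state, where the acetyl carbonyl group lies s-trans to the reacting C6-N1 double bond: C6, N1 and N3 come from one molecule, C8 and C5 from the other. The three-atom unit belongs to diazoacetone, `CC(=O)[CH:6]=[N+:1]=[N-:3]`. In it C6 carries one hydrogen and an acetyl group and is doubly bonded to N1. N1 bears a positive formal charge and is doubly bonded to the terminal N3, which bears a negative formal charge. The two-atom unit belongs to the alkene `CC[C:8](C)=[CH2:5]`. Its C8 bears a methyl group and an ethyl group, its C5 is a methylene end with two hydrogens, and the carbon-carbon double bond joins the two. Two bonds form in the same step: the new bond C6-C8 joins the carbon of the diazo unit to the substituted alkene carbon, and the new bond N3-C5 joins the terminal nitrogen to the methylene end. C6-N1 drops to a single bond, and C8-C5 drops to a single bond. N1-N3 is drawn as a double bond on both sides of the arrow. The product is `CC[C@@:8]1(C)[C@@H:6](C(C)=O)[N:1]=[N:3][CH2:5]1`, a neutral five-membered ring with a nitrogen-nitrogen double bond. Going round this ring, the atoms run C6, N1, N3, C5, C8 and back to C6. The acetyl group stays on C6, which keeps its hydrogen and lies between N1 and C8. The methyl and ethyl groups stay on C8, whose four neighbours are now all carbons: these two groups, C5 and C6. C5 remains a methylene group and lies between N3 and C8. Neither nitrogen carries a hydrogen or a substituent. C6 and C8 are adjacent stereocentres as drawn. 55 reactions that we have computed ourselves make up a card of this reaction's class: each, as drawn, a 1,3-dipolar cycloaddition of a diazo compound to an alkene, each with a path that joins its two ends; all of them are computed here along the path that bonds the substituted carbon of the alkene to the carbon end of the dipole, pair a diazo compound with a 1,1-disubstituted alkene, and vary in the group on the diazo carbon and in the second group on the carbon that bears a methyl group. The level is ωB97M-V/def2-TZVP//B3LYP-D3(BJ)/def2-SVP in the gas phase, the energies are electronic, and a barrier counts from the separated molecules. Eight of ten barriers of the card lie between 13.5 kcal/mol and 24.3 kcal/mol; the median is 18.8 kcal/mol. As an estimate for a member left out, the median of the others has a mean absolute error of 3.3 kcal/mol; for 47% of the members it lies within two kcal/mol. Made without this reaction, the estimate is 18.7 kcal/mol. The calculation gives a barrier of 22.0 kcal/mol. Among the card's barriers this one lies inside the span that holds eight of ten. The estimate is 3.3 kcal/mol too low; this miss is about as large as the card's mean error, 3.3 kcal/mol. At the saddle point, for C6-C8 the card's middle eight tenths run from 2.23 Å to 2.31 Å, the card's estimate is 2.27 Å, the calculated length 2.28 Å; for N3-C5 the card's middle eight tenths run from 2.04 Å to 2.27 Å, the card's estimate is 2.13 Å, the calculated length 2.12 Å. Judged by how far the bond changes have come, the transition state is early.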